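Five atoms make up the ring in which the bonds change, and the reaction as drawn labels them: `C/[N+:9]([O-:3])=[CH:7]/C1CC1.CC[C:2]#[C:6]C>>CC[C:2]1=[C:6](C)[O:3][N:9](C)[C@@H:7]1C1CC1`. Three of them, C7, N9 and O3, belong to the nitrone, with N9 in the middle of the chain. N9 carries a formal positive charge and a methyl group, O3 carries a formal negative charge, and C7 is double-bonded to N9 and bears a hydrogen and the cyclopropyl group. The other two, C2 and C6, are the triply bonded carbons of the alkyne: C2 bears the ethyl group and C6 the methyl group.

The drawn product is a ring of five atoms with one double bond. Its members run C2, C6, O3, N9, C7 and back to C2. The formal charges are gone from the drawing, and the cyclopropyl, ethyl and methyl groups stand outside the new ring, with no bond in them drawn as changing. Two bonds form, C7-C2 and O3-C6, each joining an end of the nitrone chain to a carbon of the alkyne. C7-N9 drops to a single bond. C2-C6 is drawn triple on the left and double on the right.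

The step drawn here, read from left to right, is a 1,3-dipolar cycloaddition of a nitrone to an alkyne.

The setting, unless another is named: electronic energy, B3LYP-D3(BJ)/def2-SVP, the gas phase, with a barrier measured from the complex of the two partners. By bond order is meant the Wiberg bond order in the IAO basis.

The two distances to watch are C7-C2 and O3-C6. 4% of the way along the stretch of the path in which the bonds change, the electronic energy at B3LYP-D3(BJ)/def2-SVP in the gas phase lies 11.0 kcal/mol above the complex of the two partners; C7-C2 measures 2.65 Å (bond order 0.06), O3-C6 measures 2.51 Å (0.06).

Where on the path does the transition state lie? The transition state comes at 41% of the stretch of the path in which the bonds change.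

How high does it stand? The calculation gives a 19.4 kcal/mol barrier in electronic energy above the complex of the two partners at B3LYP-D3(BJ)/def2-SVP in the gas phase. Beside it stands a 21.8 kcal/mol barrier in electronic energy above the complex of the two partners at ωB97M-V/def2-TZVP//B3LYP-D3(BJ)/def2-SVP in the gas phase.

How far have the two forming bonds come at the transition state? Early or late is judged here by the bond orders: on average the two forming bonds have come 32% of their way at the transition state (early under 40%, late over 60%), which makes it early; the place on the way, in per cent of the stretch, is a second measure.

Along the path the bonds change in one stage.

The atoms to look at now are C7 and C2, and O3 and C6. 75% of the way along the stretch of the path in which the bonds change, the electronic energy at B3LYP-D3(BJ)/def2-SVP in the gas phase lies 0.1 kcal/mol above the complex of the two partners; C7-C2 measures 1.77 Å (bond order 0.80), O3-C6 measures 1.77 Å (0.72).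

From the point at 75% of that stretch the energy has 36.3 kcal/mol yet to fall to the minimum at the product end of the path. The step as a whole comes out with a -36.2 kcal/mol reaction energy in electronic energy between the minima at the two ends of the path at B3LYP-D3(BJ)/def2-SVP in the gas phase.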